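Student: Here is my step, `CC(=O)[N-:3]/[N+:5](C)=[N:6]/C(F)F.CC(=O)[C:2]#[CH:8]>>CC(=O)[N:3]1[N:5](C)[N:6](C(F)F)[CH:8]=[C:2]1C(C)=O`. Which bonds have to be made and broken, and what is each molecule on the two sides?

Tutor: Two bonds have to be made, N6-C8 and N3-C2. What goes is multiple bonding: N6-N5 drops to a single bond, and C8-C2, drawn as a triple bond on the left, is drawn as a double bond on the right.

The step drawn here, read from left to right, is a 1,3-dipolar cycloaddition of an azimine to an alkyne.

The azimine, `CC(=O)[N-:3]/[N+:5](C)=[N:6]/C(F)F`, is an open chain of three nitrogens, N3, N5 and N6. N3 carries an acetyl group and the formal negative charge. N5, the middle nitrogen, carries a methyl group and the formal positive charge. N6 carries a difluoromethyl group. The alkyne, `[CH:8]#[C:2]C(C)=O`, has four carbons: C8 is its terminal carbon and bears one hydrogen, and C2, the other alkyne carbon, bears an acetyl group.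

The product, `CC(=O)[C:2]1=[CH:8][N:6](C(F)F)[N:5](C)[N:3]1C(C)=O`, holds a five-membered ring of N3, N5, N6, C8 and C2. The new bond N6-C8 joins the nitrogen with the difluoromethyl group to the terminal carbon, and the new bond N3-C2 joins the two atoms that each carry an acetyl group. Those two acetyl groups now stand on neighbouring ring atoms. The formal charges of the azimine are gone: every atom of the product is drawn neutral, and within the ring N3, N5 and N6 each carry three single bonds.

Reaction energies are differences between the separate, relaxed molecules of the two sides; all energies are electronic energies in the gas phase; both levels are run on one set of geometries, from B3LYP-D3(BJ)/def2-SVP. This step's reaction energy reads -63.0 kcal/mol at B3LYP/def2-SVP and -71.8 kcal/mol at B3LYP-D3(BJ)/def2-SVP; that is a shift of -8.8 kcal/mol. For this class (413 counted steps), shifts run from -9.8 kcal/mol to -6.8 kcal/mol in eight cases of ten, with a median of -8.1 kcal/mol; among those counted, this step lies inside that span. For a further step in this class, take 8.1 kcal/mol off its reaction energy at B3LYP/def2-SVP to estimate the one at B3LYP-D3(BJ)/def2-SVP, usually to within 1.7 kcal/mol, that span's farthest reach from its median; the margin is on the shift between the two levels alone, not on how accurate either level is. This step by the rule: -63.0 kcal/mol less 8.1 kcal/mol comes to -71.1 kcal/mol, where B3LYP-D3(BJ)/def2-SVP gives -71.8 kcal/mol, a gap of 0.7 kcal/mol, inside the margin.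

How often such an estimate holds was counted on some computed cases of the class; for further cases it may hold less often.

On the same geometries the more reliable ωB97M-V/def2-TZVP gives this step a reaction energy of -69.4 kcal/mol.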